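The forecaster had the drawn structures, the list of bonds that change, and the method; no computed number was in view. What the drawings show is plain enough. The starting material `C[C@H:7](Cl)[C:9](=O)[N:2]=[N+:4]=[N-:3]` carries an azide on the carbonyl carbon C9, and next to that carbon sits C7, which bears a methyl group, a chlorine and a hydrogen. The products are `C[C@H:7](Cl)[N:2]=[C:9]=O` and `[N:4]#[N:3]`. To get there, C7-C9 breaks, C7-N2 forms, and N2-N4 breaks, with the two outer nitrogens leaving as dinitrogen.

From this the forecaster reasoned that the carbon group would move across to nitrogen while dinitrogen leaves, all in one event. It thought the methyl group on C7 should help the migrating carbon carry some positive character, while the chlorine should pull the other way. The forecaster judged that the two influences would about cancel, so it expected a barrier like that of a plain alkyl acyl azide. For the geometry, the forecaster pictured C7 as a bridge between C9 and N2, so the old carbon-carbon bond should be stretched a good deal at the top of the hill yet still there. The bond to the leaving dinitrogen was expected to have stretched as the gas begins to separate, with the real cleavage expected only beyond the top. Weighing a migration that it thought advanced against a nitrogen loss that it thought incomplete, the forecaster concluded that the transition state would be central.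

Now to the calculation, starting with geometry. The carbon-carbon bond that has to give way starts from a C7-C9 distance of 1.52 Å at the reactant end of the path, and the optimised saddle point has a C7-C9 distance of 1.62 Å at the transition state. The forecast of 1.95 Å for C7-C9 was 0.33 Å too long. The bond holding the dinitrogen begins with an N2-N4 distance of 1.24 Å at the reactant end of the path, and at the top of the path the structure shows an N2-N4 distance of 1.81 Å at the transition state. On that bond, the forecast of 1.55 Å for N2-N4 was 0.26 Å too short. The new bond is represented by a C7-N2 distance of 2.18 Å, against a C7-N2 distance of 1.42 Å at the product end of the path.

Distances are one way to look at it; how much bonding is left is another. For what comes next, by bond order is meant the Wiberg bond order in the IAO basis, by charge the IAO charge, at B3LYP-D3(BJ)/def2-SVP. Counted that way, N2-N4 has covered 68% of the way to its product bond order at the transition state, while C7-C9 has covered 22% of the way to its product bond order. For the bond being made, C7-N2 has covered 14% of the way to its product bond order. Across the set, the three forming and breaking bonds have made 35% of their change in bond order on average. As for where the saddle point lies, the blind forecast that the transition state would be central does not hold: the transition state is early.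

What remains is the height of the hill. A word on bookkeeping: barriers are counted from the minimum at the reactant end of the path; unless something else is named they are given in electronic energy, in the gas phase, at ωB97M-V/def2-TZVP//B3LYP-D3(BJ)/def2-SVP. The step as a whole comes with a -57.5 kcal/mol reaction energy in electronic energy between the minima at the two ends of the path at ωB97M-V/def2-TZVP//B3LYP-D3(BJ)/def2-SVP in the gas phase. The choice of functional matters for the climb: keeping the structures of the saddle point and of the minima on both sides as B3LYP-D3(BJ)/def2-SVP gave them, the barrier in electronic energy above the minimum at the reactant end of the path in the gas phase is 36.2 kcal/mol at B3LYP-D3(BJ)/def2-SVP, 32.8 kcal/mol at M06-2X/6-31G(d), 41.2 kcal/mol at PBE0-D3(BJ)/def2-SVP, 38.9 kcal/mol at ωB97X-D/def2-SVP and 27.8 kcal/mol at ωB97M-V/def2-TZVP. Against the last of these values, the blind forecast of 28.5 kcal/mol for the barrier in electronic energy above the minimum at the reactant end of the path at ωB97M-V/def2-TZVP//B3LYP-D3(BJ)/def2-SVP in the gas phase was 0.7 kcal/mol too high, which counts as a hit.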